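`C[C@@:2]1([C:3]#[N:8])CO1`

As drawn, the reacting carbon C2 is a ring atom of an epoxide, and beyond its two ring bonds it bears a methyl group and a cyano group, joined through the cyano carbon C3: `C[C@@:2]1([C:3]#[N:8])CO1>>C[C@@:2]1([N+:8]#[C-:3])CO1`. What changes in this step is this: a carbon-nitrogen bond forms and a carbon-carbon bond breaks; the class of this step holds steps that start from one molecule, taken from two public data sets and computed anew, that share one pattern of such changes with it. Membership goes by the changing bonds and by which of them share an atom, not by what else the molecule bears; the largest member has 10 non-hydrogen atoms.

The reactant `C[C@@:2]1([C:3]#[N:8])CO1` is a nitrile on a three-membered ring made of C2, a methylene carbon and one oxygen. C2 carries no hydrogen, and its four neighbours are all heavy atoms. C3 has two partners, C2 through a single bond and N8 through a triple bond. N8 is the terminal atom of the cyano group and bears no formal charge, as does every other atom of the reactant. Three atoms take part in the change: C2, C3 and N8. C2-C3 breaks and C2-N8 forms, in the same step. The product `[C-:3]#[N+:8][C@:2]1(C)CO1` is an isocyanide: C2 now bears N8, which carries a formal positive charge, and C3 has become the terminal atom, with a formal negative charge.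

Geometries from B3LYP-D3(BJ)/def2-SVP; on them electronic energies in the gas phase, barriers from the minimum at the reactant end of the path. Between B3LYP/def2-SVP and B3LYP-D3(BJ)/def2-SVP this step's barrier moves by -0.5 kcal/mol: from 59.4 kcal/mol to 58.9 kcal/mol. Among the 297 steps of its class computed alike the median move is -0.3 kcal/mol; between -1.0 kcal/mol and +0.4 kcal/mol lie eight of ten: this step lies inside that span. A small median move, -0.3 kcal/mol: the allowance is what to mind; for a next step computed alike expect the barrier at B3LYP-D3(BJ)/def2-SVP within 0.7 kcal/mol of its barrier at B3LYP/def2-SVP plus the class's median: eight of ten or more of the counted steps lay inside. This step's own barriers, 59.4 kcal/mol at B3LYP/def2-SVP and 58.9 kcal/mol at B3LYP-D3(BJ)/def2-SVP, differ by 0.5 kcal/mol; the sum with the median, 59.1 kcal/mol, is 0.2 kcal/mol off, within the allowance. This step is one of the 297 steps counted.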